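On seeing `[CH2:1]=[CH:8]/[CH:4]=[CH:3]\[C:9](=[CH2:5])OC(=O)OC`, the forecaster thought of a thermal electrocyclic ring closure. The drawn structures show what must happen. C1 and C5 are the two methylene ends of a chain of six carbons that runs C1, C8, C4, C3, C9, C5, and the product `COC(=O)O[C:9]1=[CH:3][CH:4]=[CH:8][CH2:1][CH2:5]1` holds these six atoms in a ring. C1-C5 forms. C1-C8, C4-C3 and C9-C5 each drop to a single bond, while C8-C4 and C3-C9 each rise to a double bond. The carbonate group hangs by its oxygen on C9, next to the terminus C5.

The forecaster reasoned that the oxygen on C9 acts as a donor toward the triene, and it expected this to bring the barrier down slightly against the unsubstituted triene. It reasoned that the effect should stay small, since the substituent does not sit on the forming bond. The forecaster assumed that the ester part of the carbonate would not disturb the closing geometry. It expected an added cost in free energy, since the flexible chain would have to coil up. For the forming bond the forecaster pictured a long contact at the saddle point, because the bonding there should still run through the delocalised pi system. On the position of the transition state the forecaster argued from two sides. The gain from turning a pi bond into a sigma bond should keep it from being late, and the shortening of the contact already reached should keep it from being early. The guessed position was therefore central.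

Now the calculation. For all energies, the level is B3LYP-D3(BJ)/def2-SVP in the gas phase and the energies are given in free energy (harmonic, 1 M), unless something else is named; a barrier is counted from the reactant at its lowest located minimum. The ring closure has a barrier of 27.5 kcal/mol in free energy (harmonic, 1 M) above the reactant at its lowest located minimum at B3LYP-D3(BJ)/def2-SVP in the gas phase. The blind forecast of 28.0 kcal/mol for the barrier in free energy (harmonic, 1 M) above the reactant at its lowest located minimum at B3LYP-D3(BJ)/def2-SVP in the gas phase came out 0.5 kcal/mol too high, which counts as a hit. The step ends with a -15.9 kcal/mol reaction energy in free energy (harmonic, 1 M) between the separate, relaxed molecules of the two sides at B3LYP-D3(BJ)/def2-SVP in the gas phase. As to the course, the path runs in one stage.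

The geometry of the saddle point comes next. The optimised structure has C1-C5 at 2.30 Å at the transition state, to be set beside C1-C5 at 1.54 Å at the product end of the path. Regarding this distance, the blind forecast of 2.20 Å for C1-C5 at the transition state came out 0.10 Å too short, which counts as a hit.

What remains is how the six bonds stand at that point. Here bond orders are Wiberg bond orders in the IAO basis and charges are IAO charges. The new contact appears as C1-C5 with a bond order of 0.41 at the transition state. Three bonds of the chain appear as C1-C8 with a bond order of 1.49, C4-C3 with a bond order of 1.44 and C9-C5 with a bond order of 1.45. The other two appear as C8-C4 with a bond order of 1.42 and C3-C9 with a bond order of 1.37. The termini carry C1 with a charge of -0.27 e at the reactant end of the path and C5 with a charge of -0.34 e. At the saddle point they are C1 with a charge of -0.26 e at the transition state and C5 with a charge of -0.30 e. By the bond-order count, C1-C5 has covered 40% of the way to its product bond order. On where the saddle point lies along the path, the blind forecast that the transition state would be central does not hold: the transition state is early.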